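Consider the step drawn as `N#Cc1cccc(-c2ccc([C:8]3=[CH:1][C:10](=[O:5])[C:9](=[O:6])[O:4]3)cc2)c1>>N#Cc1cccc(-c2ccc([C:8]([CH:1]=[C:10]=[O:5])=[O:4])cc2)c1.[C-:9]#[O+:6]`. The reactant holds a five-membered ring of four carbons and one oxygen. Within that ring, C9 carries O6 and stands between the ring oxygen O4 and C10, which carries O5. C1 bears the one ring hydrogen, and C8 bears the substituent, a benzene ring linked to a further benzene ring that carries the cyano group. The two bonds that break, O4-C9 and C9-C10, both end at C9, so C9 departs with O6 as carbon monoxide. In the open-chain product, O4-C8 rises to a double bond, C1-C8 drops to a single bond and C10-C1 rises to a double bond, while in the carbon monoxide C9-O6 rises to a triple bond. As drawn, from left to right, this step is a loss of carbon monoxide from a furan-2,3-dione to an alpha-oxoketene.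

The saddle point and the minima on both sides were optimised at B3LYP-D3(BJ)/def2-SVP in the gas phase, and every other level here is a single point on those structures. What barrier does each level give for this one saddle point? What reaction energy does each give for the two sides? And how far does each barrier stand from the one at the level of the optimisation?

What follows is electronic energy at B3LYP-D3(BJ)/def2-SVP in the gas phase wherever nothing else is named, with each barrier counted from the reactant at its lowest located minimum. In the calculation, the step carries a 28.3 kcal/mol barrier in electronic energy above the reactant at its lowest located minimum at B3LYP-D3(BJ)/def2-SVP in the gas phase. The first single point gives a 27.3 kcal/mol barrier in electronic energy above the reactant at its lowest located minimum at B3LYP-D3(BJ)/6-31G(d)//B3LYP-D3(BJ)/def2-SVP in the gas phase. A second functional, on the basis set of the optimisation, gives a 34.5 kcal/mol barrier in electronic energy above the reactant at its lowest located minimum at PBE0-D3(BJ)/def2-SVP//B3LYP-D3(BJ)/def2-SVP in the gas phase. Two levels that share one basis set come next, with a 28.1 kcal/mol barrier in electronic energy above the reactant at its lowest located minimum at M06-2X/6-311+G(d,p)//B3LYP-D3(BJ)/def2-SVP in the gas phase and a 29.1 kcal/mol barrier in electronic energy above the reactant at its lowest located minimum at ωB97X-D/6-311+G(d,p)//B3LYP-D3(BJ)/def2-SVP in the gas phase. The remaining level, which keeps the functional of the one before it on another basis set, gives a 29.8 kcal/mol barrier in electronic energy above the reactant at its lowest located minimum at ωB97X-D/def2-TZVP//B3LYP-D3(BJ)/def2-SVP in the gas phase.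

Now the two sides of the step. The level of the optimisation yields a 22.2 kcal/mol reaction energy in electronic energy between the separate, relaxed molecules of the two sides at B3LYP-D3(BJ)/def2-SVP in the gas phase. The single points in the same order start with a 22.5 kcal/mol reaction energy in electronic energy between the separate, relaxed molecules of the two sides at B3LYP-D3(BJ)/6-31G(d)//B3LYP-D3(BJ)/def2-SVP in the gas phase and a 29.9 kcal/mol reaction energy in electronic energy between the separate, relaxed molecules of the two sides at PBE0-D3(BJ)/def2-SVP//B3LYP-D3(BJ)/def2-SVP in the gas phase. The pair that shares a basis set gives a 13.6 kcal/mol reaction energy in electronic energy between the separate, relaxed molecules of the two sides at M06-2X/6-311+G(d,p)//B3LYP-D3(BJ)/def2-SVP in the gas phase and a 15.6 kcal/mol reaction energy in electronic energy between the separate, relaxed molecules of the two sides at ωB97X-D/6-311+G(d,p)//B3LYP-D3(BJ)/def2-SVP in the gas phase. The remaining level gives a 16.3 kcal/mol reaction energy in electronic energy between the separate, relaxed molecules of the two sides at ωB97X-D/def2-TZVP//B3LYP-D3(BJ)/def2-SVP in the gas phase.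

That leaves the distance of each barrier from the level of the optimisation, taken in the same order. Going from B3LYP-D3(BJ)/def2-SVP to B3LYP-D3(BJ)/6-31G(d)//B3LYP-D3(BJ)/def2-SVP, in electronic energy in the gas phase, moves the barrier, counted from the reactant at its lowest located minimum, by 0.9 kcal/mol, which counts as about the same. For the second functional, going from B3LYP-D3(BJ)/def2-SVP to PBE0-D3(BJ)/def2-SVP//B3LYP-D3(BJ)/def2-SVP, in electronic energy in the gas phase, raises the barrier, counted from the reactant at its lowest located minimum, by 6.3 kcal/mol. Within the pair that shares a basis set, going from B3LYP-D3(BJ)/def2-SVP to M06-2X/6-311+G(d,p)//B3LYP-D3(BJ)/def2-SVP, in electronic energy in the gas phase, moves the barrier, counted from the reactant at its lowest located minimum, by 0.1 kcal/mol, which counts as about the same, and going from B3LYP-D3(BJ)/def2-SVP to ωB97X-D/6-311+G(d,p)//B3LYP-D3(BJ)/def2-SVP, in electronic energy in the gas phase, moves the barrier, counted from the reactant at its lowest located minimum, by 0.8 kcal/mol, which counts as about the same. Finally, going from B3LYP-D3(BJ)/def2-SVP to ωB97X-D/def2-TZVP//B3LYP-D3(BJ)/def2-SVP, in electronic energy in the gas phase, raises the barrier, counted from the reactant at its lowest located minimum, by 1.5 kcal/mol.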